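Bonds first, the ones that form and break, on this step: `[CoH:3]<-1(<-[C-:2]#[O+])(<-[C-]#[O+])(<-[P:4](C)(C)C)<-[CH2:5]=[CH:6]1CNC(=S)N1[C@@H](c2ccco2)CC(=N1)c1occc1>>[Co:3]([CH2:5][CH2:6]CNC(=S)N1[C@H](CC(=N1)c1ccco1)c1ccco1)(<-[C-:2]#[O+])(<-[P:4](C)(C)C)<-[C-]#[O+]`. C6-H3 forms while Co3-H3 and Co3-C6 turn into an agostic contact. The drawing omits it, but at the end H3 and C6 are still held by Co3, an agostic contact. What happens here is an insertion of an alkene into a cobalt-hydrogen bond that gives the linear alkyl. Reading the drawing takes one convention: an arrow shows a ligand atom that lends electrons to the metal, and arrows from neighbouring carbons stand together for one side-on hold. In the starting complex Co3 bears trimethylphosphine and two carbon monoxide ligands. All of these stay on the metal in the end drawing. Besides them the metal carries H3 and the alkene C5-C6, which is the tail of an allyl chain on a thiourea. The far nitrogen of that thiourea belongs to a pyrazoline ring with furan rings on it. H3 is the atom that travels: it ends on C6, and C5 ends with a full bond to Co3, giving the alkyl chain.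

Both geometries and energies were taken from OrbMol v2 (a neural network potential); OrbMol v2 imitates ωB97M-V/def2-TZVPD, and a small network taught at this level on like steps corrected geometries and energies alike. Now what the drawing leaves open. How does the alkene lie against the metal hydride? The alkene starts lined up with the bond from Co3 to H3. What sits opposite H3 on Co3, and does that change? On Co3, P4 starts opposite H3, and at the end it still stands opposite H3. Which spin state applies? The complex was taken as a singlet at all three points. How many ligand arrangements are in play? One arrangement of the ligands was computed. And do the thiourea and the furan rings enter the picture? No other reactive group of the molecule was examined.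

Lengths next, starting with the bond being made. C6-H3 runs from 1.63 Å at the saddle to 1.25 Å in the product form. Co3-H3 is 1.47 Å in the reactant form, 1.49 Å at the saddle point and 1.60 Å in the product form. In the reactant form Co3-C6 is 2.19 Å, at the saddle point 2.13 Å, in the product form 2.13 Å. Now the alkene carbons and the rest of the metal's surroundings. C6-C5 passes from 1.37 Å through 1.40 Å in the transition structure to 1.46 Å. Co3-C5 is 2.08 Å at the saddle point and 1.98 Å in the product form. Co3-P4 goes from 2.18 Å in the reactant form to 2.15 Å in the transition state and to 2.12 Å in the product form. Co3-C2 is 1.76 Å in the reactant form, 1.77 Å in the transition structure and 1.81 Å in the product form.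

On to the energies. The measure is gas-phase electronic energy, from the starting minimum. The path crosses a saddle point 1.3 kcal/mol above the start. One initial conformer stands behind the barrier. The product form faces a return barrier of 2.8 kcal/mol. The second minimum sits 1.5 kcal/mol below the first. In one direction, forward or back, the barrier is near the error of the method. One last note for my own reading of these energies: the electronic energies contain no zero-point energy, while a hydrogen moves in this step.

The drawing fixed which carbon ends on cobalt, and the calculation did not choose it.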